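`F[C:2](=[CH2:6])[CH:7]=[O:5].C1CO[CH:8]=[CH:4]C1`

On seeing the structures, the forecaster thought of a cycloaddition between a four-atom unit that ends in oxygen and an alkene that carries a ring oxygen. The forecaster reasoned that the carbonyl group and the fluorine on C2 should make the first unit ready to take up electron density. The ring oxygen was expected to push density toward C4, and C8 was expected to carry the positive end. The forecaster inferred that the carbon-carbon contact should be short at the saddle point, while the oxygen-carbon contact should still be long, since the ring oxygen was thought to steady a developing positive charge at C8. For the barrier, the forecaster argued that the pairing of the two partners should bring the climb below that of a plain hydrocarbon cycloaddition. It reasoned that poor overlap at the oxygen-carbon contact and the loss of conjugation in the aldehyde should keep the climb clearly above that of an addition without a barrier. The forecaster concluded that a saddle point with only one bond substantially made would be early.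

The drawn structures fix the bookkeeping. In the reaction `F[C:2](=[CH2:6])[CH:7]=[O:5].C1CO[CH:8]=[CH:4]C1>>F[C:2]1=[CH:7][O:5][C@@H:8]2OCCC[C@@H:4]2[CH2:6]1`, partner A is `[CH2:6]=[C:2](F)[CH:7]=[O:5]`, which bears C2, O5, C6 and C7, and partner B is `[CH:4]1=[CH:8]OCCC1`, which bears C4 and C8. Two bonds form: C6-C4 is a new bond between carbons, and O5-C8 is a new bond between oxygen and carbon. The bond C2-C7 rises to a double bond. Each of C6-C2, C7-O5 and C4-C8 drops to a single bond. The reacting atoms form a ring of six atoms at the transition state, in the exo arrangement, and the product carries two six-membered rings joined along C4-C8.

The geometry of the saddle point comes next, beginning with the carbon-carbon contact. The optimised structure has C6-C4 at 1.97 Å at the transition state, against C6-C4 at 1.54 Å at the product end of the path. On this distance, the blind forecast of 2.05 Å for C6-C4 at the transition state came out 0.08 Å too long, which counts as a hit. The oxygen-carbon contact appears as O5-C8 at 2.31 Å, to be set beside O5-C8 at 1.43 Å at the product end of the path. The blind forecast of 2.55 Å for O5-C8 at the transition state came out 0.24 Å too long.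

How far has each bond come in terms of electrons shared? Here bond orders are Wiberg bond orders in the IAO basis, at B3LYP-D3(BJ)/def2-SVP. By that count C6-C4 has covered 53% of the way to its product bond order at the transition state, and O5-C8 has covered 23% of the way to its product bond order. The calculation also finds that on average the two forming bonds stand at 38% of their change in bond order. Regarding the place of the saddle point on the path, the blind forecast that the transition state would be early holds: the transition state is early.

The height of the climb remains. For the energies, unless something else is named, an energy here is an electronic energy at ωB97M-V/def2-TZVP on geometries from B3LYP-D3(BJ)/def2-SVP in the gas phase, and a barrier is counted from the separated molecules. On the geometry level itself the result is a barrier in electronic energy above the separated molecules at B3LYP-D3(BJ)/def2-SVP in the gas phase that comes to 18.2 kcal/mol. What does it cost to deform each molecule into its shape at the saddle point? In the calculation, the electronic distortion energy of partner A at B3LYP-D3(BJ)/def2-SVP in the gas phase, 20.0 kcal/mol, is larger than that of partner B, 11.4 kcal/mol. Beside these costs stands an electronic interaction energy of -13.3 kcal/mol between the two distorted partners at the transition state at B3LYP-D3(BJ)/def2-SVP in the gas phase. The product side is reached with a reaction energy of -32.6 kcal/mol in electronic energy between the separate, relaxed molecules of the two sides at ωB97M-V/def2-TZVP//B3LYP-D3(BJ)/def2-SVP in the gas phase. The refined energies yield a barrier in electronic energy above the separated molecules at ωB97M-V/def2-TZVP//B3LYP-D3(BJ)/def2-SVP in the gas phase that comes to 25.4 kcal/mol. For this quantity, the blind forecast of 18.5 kcal/mol for the barrier in electronic energy above the separated molecules at ωB97M-V/def2-TZVP//B3LYP-D3(BJ)/def2-SVP in the gas phase came out 6.9 kcal/mol too low.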